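Two bonds change in `COC(OC)c1cccc[c:4]1[N+:1]#[C-:5]>>COC(OC)c1cccc[c:4]1[C:5]#[N:1]`: C4-C5 forms and C4-N1 breaks. As drawn, from left to right, this step is a rearrangement of an isocyanide to a nitrile. The reactant is built on a benzene ring of six carbons with two substituents on neighbouring positions. One of these positions is C4, which carries the isocyanide group through its nitrogen, N1. The other ring carbon carries a dimethyl acetal group, whose central carbon bears one hydrogen and two methoxy groups. The four remaining ring carbons each bear a hydrogen. N1 is bonded to two atoms, C4 and the terminal carbon C5, and is drawn with a formal positive charge. C5 is bonded to N1 alone and is drawn with a formal negative charge, and these two charges cancel, leaving the molecule neutral overall. The two atoms are joined by a triple bond, and that triple bond is drawn on both sides of the arrow. Three atoms therefore carry the whole change: the ring carbon C4, N1 and C5. C4 bears no hydrogen and keeps its two ring neighbours throughout the drawn reaction. The acetal group stands on the ring carbon next to C4 on both sides of the arrow, with its carbon-oxygen bonds drawn unchanged. In the product, `COC(OC)c1cccc[c:4]1[C:5]#[N:1]`, the new C4-C5 bond attaches the ring to carbon, C5 bears C4 and N1, N1 is the terminal atom of a cyano group, and neither atom carries a formal charge. Geometries from B3LYP-D3(BJ)/def2-SVP; on them electronic energies in the gas phase, barriers from the reactant at its lowest located minimum. This step's barrier reads 41.6 kcal/mol at B3LYP/def2-SVP and 41.8 kcal/mol at B3LYP-D3(BJ)/def2-SVP, a move by +0.2 kcal/mol. In its class, 192 steps computed alike, the same change comes to +0.2 kcal/mol in the median and to between -0.1 kcal/mol and +0.4 kcal/mol in eight of ten: this step lies inside that span. The class's median move, +0.2 kcal/mol, is small: what counts on a next step of this class computed alike is the allowance: the barrier at B3LYP/def2-SVP with the median added came within 0.3 kcal/mol of the barrier at B3LYP-D3(BJ)/def2-SVP in eight of ten or more of these steps. For this step the sum is 41.8 kcal/mol and the barrier at B3LYP-D3(BJ)/def2-SVP 41.8 kcal/mol: 0.0 kcal/mol apart, within the allowance.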